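`c1(n(C[C@H]2CNCCC2)c2[c:7]([cH:1]ccc2)[c:9]([cH:6]1)-[c:3]1[cH:4]ccc2[nH]c[cH:2][c:10]21)=O`

The molecule is built on a quinolinone whose ring nitrogen carries a methylene link to a piperidine ring, and whose carbon C9 is joined by a single bond to C3 of an indole: `c1(n(C[C@H]2CNCCC2)c2[c:7]([cH:1]ccc2)[c:9]([cH:6]1)-[c:3]1[cH:4]ccc2[nH]c[cH:2][c:10]21)=O`. Coordinates and energies were produced by OrbMol v2 (a neural network potential). The bond C3-C9 is the moving part, carrying the indole at one end and the quinolinone at the other. What happens here is a turn about the bond linking two aromatic rings, through the plane. Next to the axis, C4 bears a hydrogen, C10 belongs to a fused ring, C6 bears a hydrogen and C7 belongs to a fused ring. Going through the plane brings C10 past C6 and C4 past C7. The methylene link and the piperidine ring hang from the nitrogen, across the lactam ring from C9, and C6 lies between C9 and the carbonyl carbon.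

The drawing leaves several matters open. How far toward the plane does the pair of rings come at the transition state? Which hydrogens meet on each edge, and how tight are those contacts? Does the axis or the angle at C9 give way? How much energy does the passage take, and do start and end lie level? The potential mimics ωB97M-V with def2-TZVPD.

The twist opens the account. At the transition state the twist of one ring against the other comes to 11°; it is about 65° at the start and about 65° at the end. The dihedral angle C10-C3-C9-C7 is 166° at the transition state. On the edges, H2 sits on the pyrrole ring of the indole, H4 on its benzene ring, H6 on the lactam ring and H1 on the benzene ring of the quinolinone. On the edge where C10 faces C6, the closest contact at the saddle point is H2···H6 at 1.83 Å. At the saddle point, where C4 meets C7, H4···H1 is down to 1.73 Å. The axis and the angle at C9 can be read next. C3-C9 passes from 1.49 Å at the start to 1.50 Å in the transition structure and to 1.49 Å at the end. The angle C3-C9-C6 is 120° at the start, 119° at the transition state and 120° at the end.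

Gas-phase electronic energy is meant, counted from the starting minimum. The passage over the saddle point carries a 16.6 kcal/mol barrier. The path started from one starting conformer. End minus start comes to 0.1 kcal/mol, and the two count as level. Only this passage was computed, not the one that brings C10 past C7.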